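Which bonds change in this step, and what margin do I keep on the barrier of a further step of its class?

Let us start with the groups at the reacting atoms. In `C/[N+:8]([O-:6])=[CH:2]/C1CC1`, N8 carries a methyl group and the positive charge, O6 carries the negative charge, and C2 bears a cyclopropyl group and one hydrogen. In `N#CC[C:9]#[CH:1]`, the alkyne end C1 bears one hydrogen, and C9 bears a methylene that links it to the cyano group. The product as drawn is `C[N:8]1[O:6][CH:1]=[C:9](CC#N)[C@@H:2]1C1CC1`.

The step drawn here, read from left to right, is a 1,3-dipolar cycloaddition of a nitrone to an alkyne.

Two bonds form: C2-C9 joins the cyclopropyl-bearing carbon to the substituted alkyne carbon, and O6-C1 joins the oxygen to the alkyne carbon that bears hydrogen. C2-N8 drops to a single bond, and the triple bond C9-C1 becomes a double bond. The drawn product has a ring of five atoms and carries no formal charges. Its C2 is a stereocentre, bonded to N8, C9, the cyclopropyl group and hydrogen.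

The level is B3LYP-D3(BJ)/def2-SVP throughout, and the kind of energy is electronic; as its zero a barrier has the separated molecules; the geometries are those optimised in the gas phase, and a solvent model enters by single-point energies on them.

This step's barrier stands at 5.9 kcal/mol in the gas phase and at 9.0 kcal/mol in a conductor-like polarizable continuum model of toluene, and the shift is +3.1 kcal/mol.

In the class as counted, 474 steps, this change of medium moves the barrier by +2.1 kcal/mol in the median; +1.3 kcal/mol to +2.7 kcal/mol covers eight of ten steps; this step, itself counted, lies above that span.

Should a further step of the class come up, the estimate of the barrier in the conductor-like model of toluene is the value in the gas phase plus 2.1 kcal/mol, plus or minus 0.8 kcal/mol, the farthest that the span runs from its median; no error of a continuum model is in that margin, only the spread of the shift.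

With this step's own numbers the rule reads 5.9 kcal/mol plus 2.1 kcal/mol, or 8.0 kcal/mol; in the conductor-like model of toluene the calculation finds 9.0 kcal/mol; the two lie 1.0 kcal/mol apart, outside the margin; with nothing added the gap would be 3.1 kcal/mol.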